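The forecaster saw the drawn step and the list of changing bonds, and no number from the calculation reached it. The step as drawn is `C/[C:8](=[CH:4]/[C:2](C1CCC1)=[O:7])[O:6][SiH3:9]>>C[C:8](/[CH:4]=[C:2](/C1CCC1)[O:7][SiH3:9])=[O:6]`. On the left, in `C/[C:8](=[CH:4]/[C:2](=[O:7])C1CCC1)[O:6][SiH3:9]`, a silyl group carrying three hydrogens is bonded to O6. O6 stands on C8, which also bears a methyl group and is double-bonded to C4. C4 is joined to C2, which bears a cyclobutyl ring of four carbons and is double-bonded to O7. On the right, in `C[C:8](=[O:6])/[CH:4]=[C:2](\[O:7][SiH3:9])C1CCC1`, the silyl group is bonded to O7. O7-Si9 forms and O6-Si9 breaks. C2-C4 and C8-O6 rise to double bonds, while O7-C2 and C4-C8 drop to single bonds.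

As drawn, from left to right, this step is a 1,5-shift of a silyl group between the two oxygens of a silyl enol ether of a 1,3-dicarbonyl compound.

The forecaster pictured silicon swinging from O6 to O7 and becoming transiently five-coordinate, with both oxygens partly bonded to it. It reasoned that the double bonds of the carbon chain would simply relocate during this motion. The forecaster thought that a silyl group with only hydrogens on silicon would be quite electrophilic, and that it would therefore reach the bridging arrangement with relative ease. The forecaster also reasoned that the barrier should stay clear of negligible, because a strong oxygen-silicon bond would have to stretch while its replacement was only partly formed. It judged the entropic penalty small for a tight, preorganized intramolecular process, so the free-energy barrier should lie close to the electronic one. The forecaster argued that the methyl group and the cyclobutyl ring were alkyl groups of similar donating ability, so the two ends should be nearly equal in energy. From this it expected an essentially symmetric transition state, with both oxygen-silicon distances stretched past a normal single bond. The forecaster expected O7-Si9 to be very slightly longer than O6-Si9, because it thought the carbonyl oxygen on the cyclobutyl-bearing carbon marginally less nucleophilic. It concluded that the transition state would be central.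

The energies that follow share one convention: unless something else is named, an energy here is a free energy (harmonic, 1 M) at ωB97M-V/def2-TZVP on geometries from B3LYP-D3(BJ)/def2-SVP in the gas phase, and a barrier is counted from the minimum at the reactant end of the path. The two ends of the path differ by a reaction energy of -0.7 kcal/mol in free energy (harmonic, 1 M) between the minima at the two ends of the path at ωB97M-V/def2-TZVP//B3LYP-D3(BJ)/def2-SVP in the gas phase.

How high is the barrier between them? With the saddle point and the minima on both sides kept as optimised at B3LYP-D3(BJ)/def2-SVP, the barrier in free energy (harmonic, 1 M) above the minimum at the reactant end of the path in the gas phase comes to 5.2 kcal/mol at B3LYP-D3(BJ)/def2-SVP, 4.6 kcal/mol at B3LYP/6-31G(d), 5.4 kcal/mol at B3LYP-D3(BJ)/def2-TZVP, 5.3 kcal/mol at M06-2X/def2-TZVP and 4.6 kcal/mol at ωB97M-V/def2-TZVP. The blind forecast of 19.0 kcal/mol for the barrier in free energy (harmonic, 1 M) above the minimum at the reactant end of the path at ωB97M-V/def2-TZVP//B3LYP-D3(BJ)/def2-SVP in the gas phase lies 14.4 kcal/mol over the calculated value.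

The next question concerns the two bonds to silicon. The forming bond ends the path with an O7-Si9 distance of 1.73 Å at the product end of the path, and the saddle point has an O7-Si9 distance of 1.90 Å at the transition state. The forecast of 1.97 Å for O7-Si9 is 0.07 Å longer than the calculated value and counts as a hit. The breaking bond starts the path with an O6-Si9 distance of 1.73 Å at the reactant end of the path, and the saddle point has an O6-Si9 distance of 1.90 Å at the transition state. The forecast of 1.94 Å for O6-Si9 is 0.04 Å longer than the calculated value and counts as a hit. O7-Si9 at the transition state, 1.90 Å, and O6-Si9, 1.90 Å, are about the same.

Bond orders give a second view of the same structure. Bond orders are Wiberg bond orders in the IAO basis and charges are IAO charges, at B3LYP-D3(BJ)/def2-SVP. The saddle point carries an O7-Si9 bond order of 0.47 at the transition state and an O6-Si9 bond order of 0.47. Within the carbon chain it has a C2-C4 bond order of 1.35 and a C4-C8 bond order of 1.36, and the two carbon-oxygen bonds stand at a C8-O6 bond order of 1.38 and an O7-C2 bond order of 1.37. Counted over the whole path, O7-Si9 stands at 58% of its change in bond order, while O6-Si9 stands at 41% of its change in bond order. The two forming and breaking bonds have made 49% of their change in bond order on average. The blind forecast that the transition state would be central holds: the transition state is central.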